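The forecaster had the structures, the bonds that change, the level, the medium and what was asked, and it had no number from the calculation: no energy, no length, no bond order. The reaction as drawn is `C/[N:3]=[CH:6]\C.C[CH2:9][CH3:1]>>C[CH:9]=[CH2:1].C[NH:3][CH2:6]C`. Partner A is `C[CH2:9][CH3:1]`, which bears C1, H1, H9 and C9, and partner B is `C/[CH:6]=[N:3]\C`, which bears N3 and C6.

Reading the drawing atom by atom: partner A is a chain of three carbons, with C1 at the end, C9 in the middle and a methyl group on C9. Partner B has a carbon-nitrogen double bond between C6 and N3, with a methyl group on each of those two atoms. Partner A holds only carbon and hydrogen, and N3 is the one heteroatom on the drawing. H1 moves from C1 to N3, and H9 moves from C9 to C6. So H9-C6 and H1-N3 form, C9-H9 and C1-H1 break, C9-C1 rises to a double bond and C6-N3 drops to a single bond. The reacting atoms C1, H1, N3, C6, H9 and C9 make a ring of six atoms at the transition state. The products are `C=CC` and `CCNC`.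

The forecaster reasoned that taking two hydrogens off partner A to make a carbon-carbon pi bond would cost a great deal. Saturating the carbon-nitrogen double bond should return only part of that cost. The forecaster concluded that the step would be uphill overall. The forecaster inferred that the transition state would therefore lie late and look like the products. The forecaster argued that partner A would be a poor hydrogen source because no heteroatom lone pair would assist the transfer. It expected the barrier to pay for that. The forecaster reasoned that H1 would travel as the more protonic hydrogen, and it expected C1-H1 to stretch less than C9-H9. It reasoned that the hydridic transfer of H9 to C6 would be the harder event and would be more advanced at the saddle point.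

Now the calculation, starting with the frontier orbitals of the two partners. Partner A has the HOMO of partner A at -8.9 eV at B3LYP-D3(BJ)/def2-SVP and the LUMO of partner A at 1.6 eV at B3LYP-D3(BJ)/def2-SVP. Partner B has the HOMO of partner B at -6.4 eV at B3LYP-D3(BJ)/def2-SVP and the LUMO of partner B at 0.1 eV at B3LYP-D3(BJ)/def2-SVP. Across the pair, the gap from the HOMO of partner A to the LUMO of partner B at B3LYP-D3(BJ)/def2-SVP, 9.0 eV, is larger than the gap from the HOMO of partner B to the LUMO of partner A at B3LYP-D3(BJ)/def2-SVP, 8.0 eV.

Energies next, and one convention to keep in mind: unless something else is named, an energy here is an electronic energy at ωB97M-V/def2-TZVP on geometries from B3LYP-D3(BJ)/def2-SVP in the gas phase, and a barrier is counted from the separated molecules. The climb comes out as a barrier of 52.7 kcal/mol in electronic energy above the separated molecules at ωB97M-V/def2-TZVP//B3LYP-D3(BJ)/def2-SVP in the gas phase. The blind forecast of 58.0 kcal/mol for the barrier in electronic energy above the separated molecules at ωB97M-V/def2-TZVP//B3LYP-D3(BJ)/def2-SVP in the gas phase came out 5.3 kcal/mol too high. For the two sides of the step, the calculation has a reaction energy of 7.7 kcal/mol in electronic energy between the separate, relaxed molecules of the two sides at ωB97M-V/def2-TZVP//B3LYP-D3(BJ)/def2-SVP in the gas phase. The path runs in one stage, and the saddle point on it has a single imaginary frequency of 1547i cm-1.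

Then the geometry, bond by bond, with the breaking bonds to begin with. Take C9-H9: the path starts from C9-H9 measuring 1.10 Å at the reactant end of the path and reaches C9-H9 measuring 1.32 Å at the transition state. The forecast of 1.45 Å for C9-H9 came out 0.13 Å too long. Same question for the other breaking bond, where the path starts from C1-H1 measuring 1.10 Å at the reactant end of the path and reaches C1-H1 measuring 1.47 Å at the transition state. The forecast of 1.38 Å for C1-H1 came out 0.09 Å too short, which counts as a hit. But the guess that C1-H1 would stretch less than C9-H9 does not hold: it stretches more.

On the forming side, the optimised saddle point has H9-C6 measuring 1.42 Å, and the path ends with H9-C6 measuring 1.12 Å at the product end of the path. The other new bond goes from H1-N3 measuring 1.21 Å at the transition state to H1-N3 measuring 1.02 Å at the product end of the path.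

Lengths are one way of reading a saddle point, and bond orders are the other. A note on terms before going on: by bond order is meant the Wiberg bond order in the IAO basis, by charge the IAO charge, at B3LYP-D3(BJ)/def2-SVP. The old bonds to the two hydrogens give a C9-H9 bond order of 0.52 at the transition state and a C1-H1 bond order of 0.36. Their new bonds give an H9-C6 bond order of 0.42 and an H1-N3 bond order of 0.56. The two heavy-atom bonds of the ring give a C9-C1 bond order of 1.32 and a C6-N3 bond order of 1.33.

Put as progress, C9-H9 stands at 46% of its change in bond order, and C1-H1 stands at 62% of its change in bond order. On the arriving side, H9-C6 stands at 45% of its change in bond order, and H1-N3 stands at 61% of its change in bond order. The guess that the transfer of H9 to C6 would be more advanced does not hold: the transfer of H1 to N3 is further along. The four forming and breaking bonds have made 53% of their change in bond order on average. The blind forecast that the transition state would be late does not hold: this is a central transition state.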